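`C[C:6](C)=[N+:2](c1ccccc1Cl)[BH3-:5]>>C[CH:6](C)[N:2](c1ccccc1Cl)[BH2:5]`

`C[C:6](C)=[N+:2](Cc1ccccc1)[BH3-:5]>>C[CH:6](C)[N:2](Cc1ccccc1)[BH2:5]`

As drawn, from left to right, either reaction is a hydride shift from boron to carbon in the Lewis adduct of a borane and an imine.

Both the 2-chlorophenyl member and the benzyl member share one core: a boron atom, B5, bonded to N2, and N2 joined by a double bond to C6, which carries two methyl groups. In each starting molecule B5 holds three hydrogens, one of them H5; as drawn, N2 bears a formal plus charge and B5 a formal minus charge. In both reactions the new bond H5-C6 forms, B5-H5 breaks in the same step, and C6-N2 drops to a single bond. N2 stays bonded to B5 and to C6 on both sides of the arrow. The one group that is changed sits on N2, the atom next to both B5 and C6. In the 2-chlorophenyl member a phenyl ring is bonded directly to N2, with chlorine on the ring carbon neighbouring the point of attachment. In the benzyl member a methylene carbon stands between N2 and an unsubstituted phenyl ring. The products carry no formal charges. In each, C6 holds the former H5 and its two methyl groups, an isopropyl group on N2, and B5 keeps two hydrogens.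

A barrier means, for both members, the height above the reactant at its lowest located minimum; all barriers here come from one level, B3LYP-D3(BJ)/def2-SVP, in the gas phase; each structure is optimised at B3LYP-D3(BJ)/def2-SVP, and the harmonic frequencies are computed on it at the same level; gaps of 1.0 kcal/mol or less are left uncalled; a zero-point-corrected energy holds the electronic energy and the zero-point energy of the harmonic vibrations.

In electronic energy one finds a barrier of 25.1 kcal/mol for the 2-chlorophenyl member and of 27.2 kcal/mol for the benzyl member; the 2-chlorophenyl member's is the lower by 2.1 kcal/mol.

In the zero-point-corrected energy, the 2-chlorophenyl member has a barrier of 24.4 kcal/mol and the benzyl member one of 26.1 kcal/mol: the 2-chlorophenyl member has the lower barrier, by 1.7 kcal/mol.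

The 2-chlorophenyl member's barrier moves by -0.7 kcal/mol from electronic energy to the zero-point-corrected energy, the benzyl member's by -1.1 kcal/mol; taken as the benzyl member's barrier less the 2-chlorophenyl member's, the gap is +2.1 kcal/mol in electronic energy and +1.7 kcal/mol in the zero-point-corrected energy, a move of 0.4 kcal/mol.

With 115 pairs of 80 reactions of this class counted, a barrier's move has a median size of 1.3 kcal/mol, a gap's move one of 0.3 kcal/mol, and eight of ten gaps move by no more than 0.4 kcal/mol; among the 75 pairs with a called gap in electronic energy the order is the same in the zero-point-corrected energy for 72, the other way round for none and too close to call for 3; the count takes in this pair too.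

As for a further pair of this class, what the gap is in electronic energy serves as the estimate in the zero-point-corrected energy, and eight of ten stay within 0.4 kcal/mol of that; against a gap's 0.3 kcal/mol, a barrier's own median move is 1.3 kcal/mol: twice as much or more; the 0.4 kcal/mol comes from the spread of the gaps' moves and says nothing of the error of the harmonic treatment.

With 0.4 kcal/mol, the move of this pair's gap lies within the allowance of 0.4 kcal/mol; the pair's order holds: the 2-chlorophenyl member has the lower barrier in electronic energy and in the zero-point-corrected energy.

How often such an estimate holds was counted on some computed cases of the class; for further cases it may hold less often.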